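Both paths begin with the same job: take a six-membered ring and pull nitrogen out of it. Read as a drawing, the starting material `COc1ccccc1[C:5]1=[CH:4][C@@H:1](C)[N:3]=[N:7][CH2:8]1` has a ring made of C1, N3, N7, C8, C5 and C4. There is a nitrogen-nitrogen double bond between N3 and N7 and a carbon-carbon double bond between C4 and C5. C1 carries a methyl group, C5 carries an ortho-methoxyphenyl group, and C8 is a plain ring methylene.

The bond changes are the same on both paths. C1-N3 breaks and C8-N7 breaks, and N3 and N7 leave as a nitrogen molecule, `N#N`. The ring is gone at that point. What stays behind is an open chain: C1-C4 rises to a double bond, C5-C8 rises to a double bond, and C4-C5 drops to a single bond. The aryl group stays on C5, and C8 becomes a methylene end. The whole change on one path is `COc1ccccc1[C:5]1=[CH:4][C@@H:1](C)[N:3]=[N:7][CH2:8]1>>COc1ccccc1[C:5](/[CH:4]=[CH:1]/C)=[CH2:8].[N:3]#[N:7]`.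

The fork lies in the geometry of the new double bond at C1-C4, which carries the methyl group. The E-alkene path ends in the diene `C=C(/C=C/C)c1ccccc1OC`. The Z-alkene path starts from `COc1ccccc1[C:5]1=[CH:4][C@H:1](C)[N:3]=[N:7][CH2:8]1`, drawn with the opposite hand at C1, and ends in the diene `C=C(/C=C\C)c1ccccc1OC`. The starting materials as drawn are mirror images, and either enantiomer can take either path. Each path is a single step through one transition state.

With the same bonds breaking on both sides, a synthetic chemist has three things to ask. How high is the barrier on each path? How do the two transition states differ? And which diene lies lower once the nitrogen has gone?

Start with the heights. What follows is electronic energy at ωB97M-V/def2-TZVP on geometries from B3LYP-D3(BJ)/def2-SVP in the gas phase wherever nothing else is named, with each barrier counted from the reactant at its lowest located minimum. For the two transition states, going from the E-alkene path to the Z-alkene path raises the barrier in electronic energy above the reactant at its lowest located minimum at ωB97M-V/def2-TZVP//B3LYP-D3(BJ)/def2-SVP in the gas phase by 5.8 kcal/mol, from 14.3 kcal/mol to 20.1 kcal/mol. With those two barriers in place, the E-alkene path is favoured over the Z-alkene path, of the paths computed.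

Now to the transition states themselves, and the terms needed to compare them. For the bonds and atoms, charges are IAO charges and bond orders are Wiberg bond orders in the IAO basis, at B3LYP-D3(BJ)/def2-SVP. Taking the two breaking bonds and the four atoms that lose them, the two paths are about the same in the mean share of their change in bond order that the two breaking bonds have made, the charge on C1, the charge on C8, the charge on N7 and the charge on N3, all at the transition state.

One measure does set the two structures apart. Synchronicity compares how far the two breaking bonds have each gone at a transition state. In the calculation, the synchronicity at the E-alkene transition state, 0.89, is smaller than that at the Z-alkene transition state, 0.95. For the Z-alkene path the two bonds can be named directly: C1-N3 and C8-N7 are about equally far along at the Z-alkene transition state.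

The products come next, each diene counted with its nitrogen molecule. Here the reaction energy in electronic energy between the separate, relaxed molecules of the two sides at ωB97M-V/def2-TZVP//B3LYP-D3(BJ)/def2-SVP in the gas phase on the Z-alkene path, -31.8 kcal/mol, is higher than that on the E-alkene path, -34.4 kcal/mol.

Last comes the method that supplied the geometries, which gives its own pair of barriers: the barrier in electronic energy above the reactant at its lowest located minimum at B3LYP-D3(BJ)/def2-SVP in the gas phase on the E-alkene path, 10.9 kcal/mol, is lower than that on the Z-alkene path, 16.2 kcal/mol.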